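In `[CH2:4]=[O+:3][O-:8]` the methylene carbon C4 is doubly bonded to the central oxygen O3, which bears the formal positive charge, and the terminal oxygen O8 bears the negative one. In `O=C1CCC[CH:5]=[C:1]1F` the ring carbon C1 holds the fluorine and sits next to the ketone carbonyl, while C5 holds a hydrogen and continues into the saturated part of the ring. The bonds C4-C1 and O8-C5 form, and the product `O=C1CCC[C@@H:5]2[O:8][O:3][CH2:4][C@:1]12F` has a new ring with a peroxide link, fused at C1 and C5 to the ketone ring. The saddle point has the exo shape.

The forecaster reasoned that this dipole is very reactive and that its additions to alkenes should cost little. It thought that the loss of conjugation with the ketone and the fluorine on C1 would add some resistance. For the reaction energy, the forecaster argued that the trade of two pi bonds for two sigma bonds should release much energy, which it expected to be tempered by the lost conjugation.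

For the energies, the level is ωB97M-V/def2-TZVP//B3LYP-D3(BJ)/def2-SVP in the gas phase and the energies are given in electronic energy, unless something else is named; a barrier is counted from the separated molecules. The calculation finds a barrier of -4.3 kcal/mol in electronic energy above the separated molecules at ωB97M-V/def2-TZVP//B3LYP-D3(BJ)/def2-SVP in the gas phase. The blind forecast of 6.0 kcal/mol for the barrier in electronic energy above the separated molecules at ωB97M-V/def2-TZVP//B3LYP-D3(BJ)/def2-SVP in the gas phase came out 10.3 kcal/mol too high. Across the whole step stands a -66.9 kcal/mol reaction energy in electronic energy between the separate, relaxed molecules of the two sides at ωB97M-V/def2-TZVP//B3LYP-D3(BJ)/def2-SVP in the gas phase. On that quantity, the blind forecast of -52.0 kcal/mol for the reaction energy in electronic energy between the separate, relaxed molecules of the two sides at ωB97M-V/def2-TZVP//B3LYP-D3(BJ)/def2-SVP in the gas phase came out 14.9 kcal/mol too high.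

The same saddle point can be quoted in other kinds of energy. With the vibrational ground state included, the result is a barrier of -2.9 kcal/mol in electronic energy with zero-point energy above the separated molecules at ωB97M-V/def2-TZVP//B3LYP-D3(BJ)/def2-SVP in the gas phase. The enthalpy of activation is the difference in enthalpy between the saddle point and the starting molecules, thermal terms included. Here it is a barrier of -3.5 kcal/mol in enthalpy above the separated molecules at ωB97M-V/def2-TZVP//B3LYP-D3(BJ)/def2-SVP in the gas phase. Next comes a barrier of 9.4 kcal/mol in free energy (harmonic, 1 atm) above the separated molecules at ωB97M-V/def2-TZVP//B3LYP-D3(BJ)/def2-SVP in the gas phase. Treating the low modes differently yields a barrier of 9.6 kcal/mol in free energy (low modes after Grimme, 1 atm) above the separated molecules at ωB97M-V/def2-TZVP//B3LYP-D3(BJ)/def2-SVP in the gas phase, and the other standard state gives a barrier of 7.7 kcal/mol in free energy (low modes after Grimme, 1 M) above the separated molecules at ωB97M-V/def2-TZVP//B3LYP-D3(BJ)/def2-SVP in the gas phase.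

As for the level of theory, on the geometries optimised at B3LYP-D3(BJ)/def2-SVP, the saddle point's and those of the minima on both sides, the barrier in electronic energy above the separated molecules in the gas phase comes to -7.3 kcal/mol at B3LYP-D3(BJ)/def2-SVP, -0.5 kcal/mol at B3LYP/6-31G(d), -3.4 kcal/mol at M06-2X/def2-TZVP, -1.9 kcal/mol at ωB97X-D/def2-TZVP and -4.3 kcal/mol at ωB97M-V/def2-TZVP. Solvent models come last: going from the gas phase to the SMD (solvation model based on density) continuum model of toluene at B3LYP-D3(BJ)/def2-SVP, in electronic energy, raises the barrier, counted from the separated molecules, by 1.4 kcal/mol. Going from the gas phase to the SMD (solvation model based on density) continuum model of acetonitrile at B3LYP-D3(BJ)/def2-SVP, in electronic energy, raises the barrier, counted from the separated molecules, by 2.7 kcal/mol.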